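Which bonds have to break in `O=[S@:5]1[CH2:1][CH:9]=[CH:7][C@@H:4](c2ccccn2)[O:3]1>>O=[S:5]=[O:3].c1ccc(/[CH:4]=[CH:7]\[CH:9]=[CH2:1])nc1`, and what is each molecule on the two sides?

C1-S5 and C4-O3 are the two bonds that break, and no pair of atoms that stands apart on the left is bonded on the right. The step drawn here, read from left to right, is a retro-hetero-Diels-Alder loss of sulfur dioxide from a sultine to a diene.

The left side is one molecule, `O=[S@:5]1[CH2:1][CH:9]=[CH:7][C@@H:4](c2ccccn2)[O:3]1`, with a six-membered ring running through S5, O3, C4, C7, C9 and C1. S5 is a stereocentre and carries a second oxygen outside the ring, drawn with a double bond. C1 is a methylene carbon. C4 is the other stereocentre, and it bears one hydrogen and a pyridine ring, attached through the carbon next to the pyridine nitrogen. C9 and C7 share a double bond.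

The right side is two molecules. The first, `O=[S:5]=[O:3]`, is sulfur dioxide, whose two oxygens on S5 are O3 and the one that stood outside the ring; O3-S5 rises to a double bond. The second, `[CH2:1]=[CH:9]/[CH:7]=[CH:4]\c1ccccn1`, is the diene, an open chain of C1, C9, C7 and C4 with the pyridine ring on C4. C1-C9 rises to a double bond, C7-C4 rises to a double bond, and C9-C7 drops to a single bond. The right side holds neither stereocentre, and across C7-C4 the pyridine ring and C9 stand cis as drawn.

Energies, geometries and harmonic frequencies alike come from B3LYP-D3(BJ)/def2-SVP, gas phase; a reaction energy here is the product side's energy less the reactant side's, taken between the separate, relaxed molecules of the two sides; in this class one molecule becomes two; each species counts as an ideal gas at 1 atm, 298.15 K. A correction of -15.8 kcal/mol leads from this step's reaction energy of 12.0 kcal/mol in electronic energy to -3.8 kcal/mol in free energy. -13.7 kcal/mol is the entropy term by itself: splitting one molecule into two trades vibration for translation and rotation; zero-point energy and thermal enthalpy make up the other -2.1 kcal/mol of the correction. Whatever the class, over 8,144 computed steps in which one molecule becomes two, the largest with 24 non-hydrogen atoms, the median correction is -15.1 kcal/mol, four in five from -17.1 kcal/mol to -13.3 kcal/mol; for a similar step of a class not counted here: take 15.1 kcal/mol off its electronic reaction energy; margin 2.0 kcal/mol. That margin comes from the steps counted, most of which lose a small molecule, and does not hold for every class: many steps that split a molecule take off about 18 kcal/mol. -16.3 kcal/mol is the median correction of 326 counted steps of this one class; four in five of them lie from -17.0 kcal/mol to -15.7 kcal/mol; this step lies inside that range. With the class known, take 16.3 kcal/mol off a further step's electronic reaction energy to get the one in free energy, with a margin of 0.7 kcal/mol, that range's farthest reach from its median; the two margins come from how far the corrections scatter; the error of the level itself is in neither. On this step, by the count of molecules alone, 12.0 kcal/mol less 15.1 kcal/mol gives -3.1 kcal/mol, 0.7 kcal/mol from the computed -3.8 kcal/mol: inside the count's margin of 2.0 kcal/mol. The class's rule on this step: 12.0 kcal/mol less 16.3 kcal/mol gives -4.3 kcal/mol, 0.5 kcal/mol from the computed -3.8 kcal/mol, inside the class's margin of 0.7 kcal/mol; on this step the class's rule is the closer of the two.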